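Bonds to make, reading `C/[C:2](c1c(F)c(F)c(F)c(F)c1F)=[S+:5]\[O-:9].FC(F)(F)[C:4]#[CH:1]>>C[C@@:2]1(c2c(F)c(F)c(F)c(F)c2F)[S:5][O:9][C:4](C(F)(F)F)=[CH:1]1`: C2-C1 and O9-C4. Bonds to break outright: none on the drawing.

The step drawn here, read from left to right, is a 1,3-dipolar cycloaddition of a sulfine (a thiocarbonyl oxide) to an alkyne. This sulfine has two forms, and this step starts from the one with the larger group on carbon across from the oxygen; its barrier and reaction energy count from that form alone.

Start with the sulfine. C2 carries a methyl group and a pentafluorophenyl group and is double-bonded to S5. S5 has a formal positive charge, and O9, singly bonded to S5, has a formal negative charge, which makes O9 the terminal atom of the chain C2, S5, O9. Now the alkyne: C1 is its terminal carbon, with one hydrogen, and C4 is its internal carbon, with a trifluoromethyl group. Note the pairing in the drawing: the sulfine carbon C2 meets the hydrogen-bearing C1, and O9 meets C4, the alkyne carbon with the trifluoromethyl group. C2-S5, double in the sulfine, drops to a single bond. C1-C4 is a triple bond in the alkyne and a double bond in the product. At the saddle point the reacting atoms form a ring of five atoms. The product is a neutral molecule with a five-membered ring, running C2, S5, O9, C4, C1 and back to C2. S5 has single bonds to C2 and O9, and neither S5 nor O9 has a formal charge. C2 holds four different groups: methyl, pentafluorophenyl, S5 and C1. The product is drawn with one configuration at that centre.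

All barriers rest on electronic energies from B3LYP-D3(BJ)/def2-SVP; every structure stays as optimised in the gas phase; a solvent model changes the energy alone; the zero of every barrier is the separated molecules. In the gas phase this step's barrier is 12.4 kcal/mol; in a conductor-like polarizable continuum model of toluene it is 13.5 kcal/mol: a change of +1.1 kcal/mol. Looking at all 695 counted steps of this class, the shift of the barrier has +1.7 kcal/mol as its median and +0.9 kcal/mol to +2.3 kcal/mol as the span of eight in ten; this step belongs to those counted and lies within that span. If a further step of this class is in question, to get the barrier in the conductor-like model of toluene, add 1.7 kcal/mol to the one in the gas phase, the margin being 0.8 kcal/mol (so far does the span reach from its median); such a margin leaves the continuum model's own error aside. This step's barrier by the rule is 12.4 kcal/mol plus 1.7 kcal/mol, which is 14.1 kcal/mol, while the conductor-like model of toluene gives 13.5 kcal/mol, and that leaves 0.6 kcal/mol, inside the margin; had nothing been added, 1.1 kcal/mol would lie between the two. A basis as small as def2-SVP describes oxidised sulfur poorly. On the same geometries the more reliable ωB97M-V/def2-TZVP gives this step a gas-phase barrier of 22.0 kcal/mol.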